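`C[C@H:5]1[C:9](=O)[N:6](O)[CH2:8]1`

A methyl group and one hydrogen sit on C5, a carbonyl oxygen on C9, a hydroxyl group on N6 and two hydrogens on C8, in the reaction `C[C@H:5]1[C:9](=O)[N:6](O)[CH2:8]1>>C[CH:5]=[C:9]=O.O[N:6]=[CH2:8]`. What is called its class here: steps of two public data sets, computed anew, whose bonds form, break and change in order between the same elements and in the same pattern as this one's.

The reactant is a four-membered lactam. Going round its ring one meets C5, C9, N6 and C8, and then C5 again. C9 and N6 make up the amide link of the ring, and C5 stands next to the carbonyl carbon C9. N6 has three neighbours, namely C9, C8 and the hydroxyl oxygen, and bears no hydrogen. C8 is a methylene carbon between N6 and C5. C5 is the one stereocentre as drawn, with the methyl group, its hydrogen, C9 and C8 around it. Every ring atom is a reacting atom. The methyl carbon, the carbonyl oxygen and the hydroxyl oxygen stand outside the ring, and their bonds are drawn alike on both sides of the arrow.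

Two ring bonds break, and they share no atom: C5-C8 breaks, and N6-C9 breaks. C5-C9 rises to a double bond, and C8-N6 rises to a double bond. The ring opens into two open-chain molecules. One is methylketene, in which C9 bears double bonds to C5 and to its oxygen, and C5 is a stereocentre no longer. The other is the oxime of formaldehyde, in which a new double bond joins the methylene carbon C8 to N6. At the saddle point the reacting atoms C5, C9, N6 and C8 form a ring of four atoms.

Both barriers are electronic energies in the gas phase, counted from the minimum at the reactant end of the path, on geometries from B3LYP-D3(BJ)/def2-SVP. The barrier of this step: 65.8 kcal/mol at M06-2X/def2-TZVP; 67.3 kcal/mol at ωB97M-V/def2-TZVP; the move, +1.5 kcal/mol. Of its class 85 steps are computed alike: for them that move has a median of +0.6 kcal/mol, and eight of ten lie between -0.3 kcal/mol and +1.7 kcal/mol: this step lies inside that span. In eight of ten or more of these steps the class's median, added to the barrier at M06-2X/def2-TZVP, gave the barrier at ωB97M-V/def2-TZVP to within 1.1 kcal/mol: on a next step of the class computed alike allow for that much. On this step itself 65.8 kcal/mol with the median added gives 66.4 kcal/mol, 0.9 kcal/mol from the 67.3 kcal/mol at ωB97M-V/def2-TZVP: within that allowance; without the median added the miss is 1.5 kcal/mol; this step is one of the 85 steps counted.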